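Question: for the fragmentation `[H]/N=[N:3]\[CH:7](O)[CH2:5][CH3:1]>>O[CH:7]=[CH2:5].[H]/N=[N:3]\[CH3:1]`, how high is the barrier, how long are the breaking bonds at the saddle point, and where does the saddle point lie between the two sides?

The forecaster thought of a methyl group handed from one atom to another. It reasoned that the reacting atoms would close a tight ring with a saturated carbon held by two partners at once. The forecaster argued that such an arrangement should suit the directed orbitals of the methyl carbon poorly, and it expected a carbon shift to be harder than a hydrogen shift. The barrier was therefore expected to lie above that of ordinary pericyclic steps. The forecaster judged that the hydroxyl group would help the emerging double bond somewhat, and it held that this help would not offset the cost of the ring. The forecaster assumed that the bonds given up and the bonds gained would roughly balance in energy. It concluded that the saddle point should be central, with both breaking bonds expected to be stretched but not cleaved.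

Now the structures themselves. In the reactant `[H]/N=[N:3]\[CH:7](O)[CH2:5][CH3:1]` the carbon C7 carries the hydroxyl group, the nitrogen N3 and the methylene carbon C5, and C5 carries the methyl carbon C1. On the product side stand `O[CH:7]=[CH2:5]` and `[H]/N=[N:3]\[CH3:1]`. Between the two pictures C1-N3 forms, C5-C1 breaks and C7-N3 breaks, while C7-C5 rises to a double bond. The four atoms C1, C5, C7 and N3 make up the ring of the transition state.

For the geometry of that ring the calculation gives C1-N3 at 2.12 Å and C5-C1 at 2.34 Å and C7-N3 at 1.97 Å at the transition state. A word on the bookkeeping of electrons: bond orders are Wiberg bond orders in the IAO basis and charges are IAO charges, at B3LYP-D3(BJ)/def2-SVP on the data set's geometries. In these terms the calculation gives a C1-N3 bond order of 0.48 at the transition state, a C5-C1 bond order of 0.40 and a C7-N3 bond order of 0.46. The bond that ends as the double bond of the enol shows a C7-C5 bond order of 1.34. On how much of the change is done: on average the three forming and breaking bonds stand at 53% of their change in bond order.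

The question of height comes next, and it needs a convention: the level is B3LYP-D3/TZVP in the gas phase and the energies are given in electronic energy, unless something else is named; a barrier is counted from the reactant as the data set optimised it on its own. The energies are the RGD1 data set's own, at B3LYP-D3/TZVP; the set assigned the saddle point to this reaction with a trained classifier and reports no path followed from it at a DFT level; bond orders and charges are ours, at B3LYP-D3(BJ)/def2-SVP on the data set's geometries. For the forward direction the calculation gives a barrier of 84.5 kcal/mol in electronic energy at B3LYP-D3/TZVP in the gas phase (above the reactant as the data set optimised it on its own). Between the two sides it gives a reaction energy of 27.0 kcal/mol in electronic energy at B3LYP-D3/TZVP in the gas phase (between the molecules of the two sides, each as the data set optimised it on its own). At this level the calculation thus puts the separate products further uphill than the forecaster's guess of a rough balance in energy. For the back reaction it gives a reverse barrier of 57.5 kcal/mol in electronic energy at B3LYP-D3/TZVP in the gas phase (above the separate products, each as the data set optimised it on its own).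

The verdicts follow, item by item. On the height: the blind forecast of 72.0 kcal/mol for the barrier in electronic energy at B3LYP-D3/TZVP in the gas phase (above the reactant as the data set optimised it on its own) came out 12.5 kcal/mol too low. On the bond to the methyl carbon: the blind forecast of 2.15 Å for C5-C1 at the transition state came out 0.19 Å too short. On the bond to nitrogen: the forecast of 2.05 Å for C7-N3 came out 0.08 Å too long, which counts as a hit. On the place of the saddle point: the blind forecast that the transition state would be central holds: the saddle point is central.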